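`CC(C)(C)[S@@:5](=[O:2])[S:4][CH2:6]c1ccccc1>>CC(C)(C)[S:5][OH:2].c1ccc([CH:6]=[S:4])cc1`

`CCC[CH2:6][S:4][S@:5](C(C)(C)C)=[O:2]>>CCC[CH:6]=[S:4].CC(C)(C)[S:5][OH:2]`

Read from left to right, both reactions drawn here are of one class: each is a syn elimination of a thiosulfinate over five centres, giving a thiocarbonyl compound and a sulfenic acid.

Both reactions start from the same working end. S5 bears a tert-butyl group and a double bond to O2, and it is joined to S4, which is joined to C6. C6 carries H6 and a second hydrogen. Both reactions also make and break the same bonds: the H6-O2 bond forms, the H6-C6 bond breaks, and the S4-S5 bond breaks. In the same step, C6-S4 rises to a double bond and S5-O2 drops to a single bond. At the transition state, H6, O2, S5, S4 and C6 form a ring of five atoms.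

Only the group on C6 is changed. In the phenyl member it is a benzene ring, joined directly to C6. In the propyl member it is an open chain of three carbons, also joined directly to C6. In each case the group stands on a reacting atom, the carbon that loses its bond to H6.

Each reaction gives two products. The thiocarbonyl compound keeps the group on C6, with a phenyl ring from the phenyl member and the three-carbon chain from the propyl member. The sulfenic acid is the same from both: S5 keeps its tert-butyl group, and O2 now carries the former H6.

Each structure is the one optimised in the gas phase, with the solvent model added by a single-point calculation; a gap is called only where it is larger than 1.0 kcal/mol; the zero of both barriers is the reactant at its lowest located minimum; the numbers compared are electronic energies at B3LYP-D3(BJ)/def2-SVP. The barriers in the gas phase are 14.8 kcal/mol for the phenyl member and 17.2 kcal/mol for the propyl member, a gap of 2.4 kcal/mol with the phenyl member as the lower. In a conductor-like polarizable continuum model of toluene one finds a barrier of 15.3 kcal/mol for the phenyl member and of 17.8 kcal/mol for the propyl member; the gap is 2.5 kcal/mol, and the lower barrier is the phenyl member's. The barriers move by +0.5 kcal/mol for the phenyl member and by +0.6 kcal/mol for the propyl member between the gas phase and the conductor-like model of toluene; taken as the propyl member's barrier less the phenyl member's, the gap is +2.4 kcal/mol in the gas phase and +2.5 kcal/mol in the conductor-like model of toluene, a move of 0.1 kcal/mol. Across 79 counted pairs of 61 reactions in this class, the median size of a barrier's move is 0.5 kcal/mol, that of a gap's move 0.2 kcal/mol; 0.4 kcal/mol or less is the move of eight gaps in ten; counted over the 40 pairs whose gap is called in the gas phase: the same order in the conductor-like model of toluene in 36, the other order in none, too close to call in 4; this pair is among those counted. For a further pair of this class, carry the gap over from the gas phase to the conductor-like model of toluene unchanged and allow 0.4 kcal/mol, which covers eight cases of ten; a barrier by itself moves by 0.5 kcal/mol in the median, at least twice as far as a gap (0.2 kcal/mol); none of these numbers says how accurate the continuum model is. With 0.1 kcal/mol, the move of this pair's gap lies within the allowance of 0.4 kcal/mol; the pair's order holds: the phenyl member has the lower barrier in the gas phase and in the conductor-like model of toluene.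

How often such an estimate holds was counted on some computed cases of the class; for further cases it may hold less often.

The def2-SVP basis is too small for the bonds of oxidised sulfur. On the same geometries the more reliable ωB97M-V/def2-TZVP gives gas-phase barriers of 24.9 kcal/mol for the phenyl member and 27.8 kcal/mol for the propyl member.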